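Student: When somebody quotes the barrier of this hydrogen shift, which number do they mean?

Tutor: Let us look at the molecule before any number. The reactant `N#Cc1ccc([C:3](=[CH2:4])/[CH:9]=[CH:7]\[CH3:1])cc1` is a chain of five carbon atoms, C1, C7, C9, C3 and C4. C3 carries the cyanophenyl ring and the terminal methylene carbon C4. C1 is a methyl carbon at the other end of the chain, and it sits cis across the double bond between C7 and C9. H1 is one of the hydrogens on C1. To reach the product `N#Cc1ccc(/[C:3]([CH3:4])=[CH:9]/[CH:7]=[CH2:1])cc1`, H1-C1 breaks and H1-C4 forms. C1-C7 rises to a double bond, C7-C9 drops to a single bond, C9-C3 rises to a double bond, and C3-C4 drops to a single bond.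

From the structures alone, the forecaster reasoned that the cis methyl group could bring H1 within reach of C4. It reasoned that such a shift in a plain pentadiene should be costly, since the hydrogen would be partly bonded to both chain ends at once. The forecaster thought the delocalised chain could spread into the cyanophenyl ring, so the climb should come out somewhat below that of the parent diene. For the reaction energy, the forecaster argued that the product should be the more stable side, since its trisubstituted alkene would carry both the methyl group and the aryl ring.

Now an energy is needed, and with it a convention: unless something else is named, an energy here is an electronic energy at ωB97M-V/def2-TZVP on geometries from B3LYP-D3(BJ)/def2-SVP in the gas phase, and a barrier is counted from the reactant at its lowest located minimum. With that settled, the calculation finds a 36.8 kcal/mol barrier in electronic energy above the reactant at its lowest located minimum at ωB97M-V/def2-TZVP//B3LYP-D3(BJ)/def2-SVP in the gas phase. On the height of the climb, the blind forecast of 33.0 kcal/mol for the barrier in electronic energy above the reactant at its lowest located minimum at ωB97M-V/def2-TZVP//B3LYP-D3(BJ)/def2-SVP in the gas phase was 3.8 kcal/mol too low. Between the two sides lies a -2.0 kcal/mol reaction energy in electronic energy between the separate, relaxed molecules of the two sides at ωB97M-V/def2-TZVP//B3LYP-D3(BJ)/def2-SVP in the gas phase. The blind forecast of -4.0 kcal/mol for the reaction energy in electronic energy between the separate, relaxed molecules of the two sides at ωB97M-V/def2-TZVP//B3LYP-D3(BJ)/def2-SVP in the gas phase was 2.0 kcal/mol too low, which counts as a hit.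

That is one saddle point, and it can be quoted in several kinds of energy. The zero-point term comes next: going from electronic energy to electronic energy with zero-point energy at B3LYP-D3(BJ)/def2-SVP in the gas phase lowers the barrier, counted from the reactant at its lowest located minimum, by 2.5 kcal/mol. The enthalpy of activation is the enthalpy of the transition state minus that of the reactant, thermal contributions included. For this shift, going from electronic energy to enthalpy at B3LYP-D3(BJ)/def2-SVP in the gas phase lowers the barrier, counted from the reactant at its lowest located minimum, by 3.3 kcal/mol, and the saddle point then stands as a 33.6 kcal/mol barrier in enthalpy above the reactant at its lowest located minimum at ωB97M-V/def2-TZVP//B3LYP-D3(BJ)/def2-SVP in the gas phase. Turning to free energy, going from electronic energy to free energy (harmonic, 1 atm) at B3LYP-D3(BJ)/def2-SVP in the gas phase lowers the barrier, counted from the reactant at its lowest located minimum, by 1.5 kcal/mol. With the other treatment of the low modes one obtains a 35.1 kcal/mol barrier in free energy (low modes after Grimme, 1 atm) above the reactant at its lowest located minimum at ωB97M-V/def2-TZVP//B3LYP-D3(BJ)/def2-SVP in the gas phase. The standard state remains, and there the computed value is a 35.3 kcal/mol barrier in free energy (harmonic, 1 M) above the reactant at its lowest located minimum at ωB97M-V/def2-TZVP//B3LYP-D3(BJ)/def2-SVP in the gas phase.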